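`CO[C:4]1=[C:3](O[Si](C)(C)C)[CH2:1][C:2](=O)[O:8][CH2:5]1`

Start with the bonds C1-C2 and C5-O8, and read what becomes of them in the reaction as drawn: `CO[C:4]1=[C:3](O[Si](C)(C)C)[CH2:1][C:2](=O)[O:8][CH2:5]1>>CO[C:4]([C:3](O[Si](C)(C)C)=[CH2:1])=[CH2:5].O=[C:2]=[O:8]`. As drawn, from left to right, this step is a retro-hetero-Diels-Alder loss of carbon dioxide from a 3,6-dihydro-2-pyranone to a diene.

What do you have on the left? A six-membered ring of five carbons and one oxygen. C2 is a carbonyl carbon: it carries a doubly bonded oxygen and the ring oxygen O8. C1 lies between C2 and C3, and C5 lies between O8 and C4. Which groups sit on these atoms? C3 and C4 share the ring's double bond; C3 carries a trimethylsilyloxy group and C4 a methoxy group, while C1 and C5 are methylene carbons.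

What has to break? C1-C2 breaks and C5-O8 breaks, and those two cuts release C2 with both its oxygens as carbon dioxide. And what has to be made? You join no two atoms that start apart. O8-C2 rises to a double bond, C1-C3 rises to a double bond, C4-C5 rises to a double bond, and C3-C4 drops to a single bond. On the right you have carbon dioxide and an open chain running C1, C3, C4, C5, with methylene ends at C1 and C5.

No structure was relaxed in a solvent model: each such model acts on the gas-phase geometries as they are; the zero of every barrier is the reactant at its lowest located minimum; one level serves throughout, B3LYP-D3(BJ)/def2-SVP, and the energies are electronic. This step has a barrier of 26.2 kcal/mol in a conductor-like polarizable continuum model of acetonitrile and one of 27.0 kcal/mol in the SMD (solvation model based on density) continuum model of acetonitrile; that makes a shift of +0.8 kcal/mol. Taking the 493 counted steps of the class together, the median of the shifts is +0.7 kcal/mol, and +0.3 kcal/mol to +1.1 kcal/mol is the span of eight in ten; this step belongs to those counted and lies within that span. If a further step of this class is in question, the barrier in the SMD model of acetonitrile is estimated as the one in the conductor-like model of acetonitrile plus 0.7 kcal/mol; that estimate has a margin of 0.4 kcal/mol, the span's greatest distance from the median; the margin takes up the spread of the shift: how near a continuum model comes to a real solvent is another matter; the margin of this class is larger than half of its median shift (0.4 kcal/mol against 0.7 kcal/mol): in eight of ten counted steps the barrier shifts the same way, by +0.3 kcal/mol at one end and +1.1 kcal/mol at the other. Worked through for this step, 26.2 kcal/mol plus 0.7 kcal/mol equals 26.9 kcal/mol; computed in the SMD model of acetonitrile, the barrier is 27.0 kcal/mol, a distance of 0.1 kcal/mol, inside the margin; without the 0.7 kcal/mol of the rule the gap is 0.8 kcal/mol.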